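`N#Cc1cccc([C:2]2=[CH:5][CH2:3][O:9][S@@:6](=O)[CH2:1]2)c1`

Bonds to account for, by label: C1-S6 and C3-O9 both break, and no new link between previously separate atoms forms, in `N#Cc1cccc([C:2]2=[CH:5][CH2:3][O:9][S@@:6](=O)[CH2:1]2)c1>>N#Cc1cccc([C:2]([CH:5]=[CH2:3])=[CH2:1])c1.O=[S:6]=[O:9]`.

The step drawn here, read from left to right, is a retro-hetero-Diels-Alder loss of sulfur dioxide from a sultine to a diene.

Reactant first, for my own reference: `N#Cc1cccc([C:2]2=[CH:5][CH2:3][O:9][S@@:6](=O)[CH2:1]2)c1` is a six-membered ring, and reading round it gives C2, C5, C3, O9, S6, C1, with a double bond between C2 and C5. S6 is a stereocentre as drawn. It is bonded to C1 and to the ring oxygen O9, and it also carries an exocyclic oxygen through a double bond. C1 and C3 are both methylene carbons, C1 sitting between S6 and C2, and C3 sitting between C5 and O9. C5 has one hydrogen. C2 has no hydrogen and bears an aryl group, a benzene ring with a cyano group meta to the ring carbon attached to C2.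

Product side, two separate molecules. The diene `[CH2:3]=[CH:5][C:2](=[CH2:1])c1cccc(C#N)c1` is an open chain running C1, C2, C5, C3, with methylene ends at C1 and C3 and the aryl group on the inner carbon C2. The other molecule is sulfur dioxide, `O=[S:6]=[O:9]`, in which S6 is bonded to O9 and to the former exocyclic oxygen, and to nothing else.

Within the chain, C1-C2 rises to a double bond and C5-C3 rises to a double bond. C2-C5 drops to a single bond. On the sulfur side, O9-S6 rises to a double bond.

By reaction energy is meant the difference between the separate, relaxed molecules of the two sides; one set of geometries, optimised at B3LYP-D3(BJ)/def2-SVP, serves both levels; the comparison is of electronic energies in the gas phase.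

From B3LYP-D3(BJ)/def2-SVP to ωB97M-V/def2-TZVP this step's reaction energy goes from 16.0 kcal/mol to 9.7 kcal/mol; the shift is -6.3 kcal/mol.

Among the 326 steps counted for this class, the same change of level shifts the reaction energy by -5.8 kcal/mol in the median, by -6.9 kcal/mol to -4.1 kcal/mol in eight of ten; this step is among those counted and lies inside that span.

With a further step of this class in hand, the estimate of the reaction energy at ωB97M-V/def2-TZVP is the value at B3LYP-D3(BJ)/def2-SVP less 5.8 kcal/mol, allowing 1.7 kcal/mol (how far the span above reaches from its median); the margin tells how well the one level can stand in for the other in this class, not how accurate either is.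

Applied to this step, the rule turns 16.0 kcal/mol into 10.2 kcal/mol (less 5.8 kcal/mol); at ωB97M-V/def2-TZVP the calculation gives 9.7 kcal/mol; 0.5 kcal/mol apart, inside the margin.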